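The 3-cyanophenyl member: `C[N+:9]([B-:3](F)(F)[CH2:8][C:4](c1cccc(C#N)c1)=[CH2:1])=[CH2:2]>>C[N:9]([B:3](F)F)[CH2:2][CH2:1][C:4](c1cccc(C#N)c1)=[CH2:8]`

The (methoxycarbonyl)methyl member: `COC(=O)C[C:4](=[CH2:1])[CH2:8][B-:3](F)(F)[N+:9](C)=[CH2:2]>>COC(=O)C[C:4]([CH2:1][CH2:2][N:9](C)[B:3](F)F)=[CH2:8]`

The two reactions shown share their class: either one, taken from left to right as drawn, is a transfer of the allyl group from boron to the imine carbon within the adduct of an allylborane with an imine, over a ring of six, giving an aminoborane.

One change separates the two structures: the group on C4 is a 3-cyanophenyl group in the 3-cyanophenyl member and a (methoxycarbonyl)methyl group in the (methoxycarbonyl)methyl member. Left-hand side, in both: one molecule, with B3 carrying two fluorines and the formal negative charge, bonded to C8 and to N9. N9 carries a methyl group and the formal positive charge and is double-bonded to the methylene C2. C8 is bonded to C4, and C4 is double-bonded to the methylene C1. Right-hand side, in both: one neutral molecule, the aminoborane, with both formal charges gone. The new bond is C1-C2, joining the two methylene ends. C8-B3 is lost, which leaves B3 with N9 and the two fluorines as its neighbours. C4-C8 rises to a double bond, and C1-C4 drops to a single bond. N9-C2 drops to a single bond as well. Where the varied group sits: on C4 on both sides, directly on an atom whose bonds change. In the 3-cyanophenyl member a ring carbon is bonded to C4, and the cyano group stands meta to that carbon. In the (methoxycarbonyl)methyl member a methylene is bonded to C4, and that methylene carries the ester group.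

For both members the reaction energy is taken between the reactant and the product, each at its lowest located minimum, right-hand side less left-hand side; the structures of reactants and products were optimised once, in the gas phase, and both media use them; what is compared throughout is the electronic reaction energy at B3LYP-D3(BJ)/def2-SVP; lower means further towards the negative; at 1.0 kcal/mol or less apart, two reaction energies are too close to call.

In the gas phase the 3-cyanophenyl member shows a reaction energy of -24.0 kcal/mol, the (methoxycarbonyl)methyl member one of -21.0 kcal/mol; the 3-cyanophenyl member's reaction energy is the lower of the two, by 3.0 kcal/mol.

Taken in a conductor-like polarizable continuum model of acetonitrile, the reaction energy is -18.8 kcal/mol in the 3-cyanophenyl member's case and -16.1 kcal/mol in the (methoxycarbonyl)methyl member's; the difference comes to 2.7 kcal/mol, and the lower value belongs to the 3-cyanophenyl member.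

On paper, the (methoxycarbonyl)methyl member's reaction forwards and the 3-cyanophenyl member's backwards add up to an exchange, whose energy is the (methoxycarbonyl)methyl member's reaction energy less the 3-cyanophenyl member's.

The step from the gas phase to the conductor-like model of acetonitrile changes the reaction energy of the 3-cyanophenyl member by +5.2 kcal/mol and that of the (methoxycarbonyl)methyl member by +4.9 kcal/mol: the difference goes from +3.0 kcal/mol to +2.7 kcal/mol, a change of 0.3 kcal/mol.

Within the class (182 counted pairs from 134 reactions), a pair's difference changes by a median of 0.6 kcal/mol, against 5.5 kcal/mol for a reaction energy alone, both as sizes; in eight pairs out of ten the change is 1.2 kcal/mol or less; for the 102 pairs that can be ranked in the gas phase, the ranking in the conductor-like model of acetonitrile is the same in 86, reversed in none and too close to call in 16; this pair is one of the pairs counted for the class.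

If a further pair from the class is to be judged, the difference in the gas phase serves as the estimate in the conductor-like model of acetonitrile, to within 1.2 kcal/mol eight times out of ten; the lower member stays the lower in 86 of 102 pairs that can be ranked; a difference changes by 0.6 kcal/mol in the median, a reaction energy on its own shifts by 5.5 kcal/mol: at least twice as much; the 1.2 kcal/mol reflects how the differences scatter, not how accurate the continuum model is.

The rule, applied to this pair, misses by 0.3 kcal/mol, within the 1.2 kcal/mol allowed; the 3-cyanophenyl member stays the lower member, in the gas phase and in the conductor-like model of acetonitrile.

How often such an estimate holds was counted on some computed cases of the class; for further cases it may hold less often.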